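In `CC/[CH:1]=[CH:3]/[CH2:2][B:9](Cl)Cl` a dichloroboryl group sits on the methylene end C2, and an ethyl group sits on C1, the other end of the allyl unit, with C3 between them. `N#CC/[CH:1]=[CH:3]/[CH2:2][B:9](Cl)Cl` has a cyanomethyl group on C1 in place of the ethyl group, and everything else is drawn alike.

Which bonds change? The ethyl member reacts as `CC/[CH:1]=[CH:3]/[CH2:2][B:9](Cl)Cl>>CC[C@@H:1]([CH:3]=[CH2:2])[B:9](Cl)Cl`, and the cyanomethyl member as `N#CC/[CH:1]=[CH:3]/[CH2:2][B:9](Cl)Cl>>N#CC[C@H:1]([CH:3]=[CH2:2])[B:9](Cl)Cl`. B9-C1 forms and B9-C2 breaks. C2-C3 rises to a double bond, and C3-C1 drops to a single bond.

Where does the varied group stand? C1 gains the bond to boron, so the group sits directly on a reacting atom.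

What should this group do to the barrier? The forecaster pictured a cyclic transition state with boron bridging C1 and C2 and some positive character on the allyl carbons. An ethyl group would release electron density mildly and should ease that positive character at C1. A cyanomethyl group was expected to withdraw electron density through its cyano group, and that withdrawal would leave the double bond less nucleophilic toward boron and destabilize the positive character at C1. The forecaster concluded that the ethyl member would have the lower barrier, and it guessed a size for the gap.

Unless something else is named, an energy here is an electronic energy at ωB97M-V/def2-TZVP on geometries from B3LYP-D3(BJ)/def2-SVP in the gas phase and a barrier is counted from the reactant at its lowest located minimum. On the ordering of the two barriers, the blind forecast that the ethyl member would have the lower barrier holds: the barrier in electronic energy above the reactant at its lowest located minimum at ωB97M-V/def2-TZVP//B3LYP-D3(BJ)/def2-SVP in the gas phase for the cyanomethyl member, 22.5 kcal/mol, is higher than that for the ethyl member, 21.2 kcal/mol. In the calculation, the barrier in electronic energy above the reactant at its lowest located minimum at ωB97M-V/def2-TZVP//B3LYP-D3(BJ)/def2-SVP in the gas phase of the ethyl member lies 1.3 kcal/mol below that of the cyanomethyl member. As for the size of that gap, the blind forecast of 2.0 kcal/mol for the gap by which the ethyl member would lie below the other, both barriers taken in electronic energy above the reactant at its lowest located minimum at ωB97M-V/def2-TZVP//B3LYP-D3(BJ)/def2-SVP in the gas phase, came out 0.7 kcal/mol too large, which counts as a hit.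

What do the two transition states look like? The charges are IAO charges and the bond orders are of Wiberg's kind, in the IAO basis, at B3LYP-D3(BJ)/def2-SVP. The varied group stands on C1. The bond to ask about next is B9-C1. The ethyl member shows B9-C1 at 1.76 Å at the transition state of the ethyl member, and the cyanomethyl member shows B9-C1 at 1.79 Å at the transition state of the cyanomethyl member.

And the bond that breaks? B9-C2 at the transition state of the cyanomethyl member, 1.80 Å, is shorter than that bond at the transition state of the ethyl member, 1.85 Å.

How do the two bonds stand within each member? In the ethyl member, B9-C2 at the transition state of the ethyl member, 1.85 Å, is longer than B9-C1, 1.76 Å, and B9-C1 is further along than B9-C2 at the transition state of the ethyl member. In the cyanomethyl member, B9-C1 at the transition state of the cyanomethyl member, 1.79 Å, and B9-C2, 1.80 Å, are about the same, and at the transition state of the cyanomethyl member, B9-C2 is less advanced than B9-C1. Along the path, the transition state is central in both members.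

What of the reacting atoms themselves? Here the two members are about the same in the charge on B9, the charge on C2 and the charge on C1, all at the transition state.

Where does the step end? Each product carries boron on C1 and a double bond between C2 and C3. For the energy of that change, the reaction energy in electronic energy between the reactant and the product, each at its lowest located minimum at ωB97M-V/def2-TZVP//B3LYP-D3(BJ)/def2-SVP in the gas phase for the cyanomethyl member, 2.2 kcal/mol, and that for the ethyl member, 2.0 kcal/mol, are about the same.

Finally, the barrier in electronic energy above the reactant at its lowest located minimum at B3LYP-D3(BJ)/def2-SVP in the gas phase for the cyanomethyl member, 24.7 kcal/mol, and that for the ethyl member, 24.2 kcal/mol, are about the same.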